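`CC(C)(C)[C@@H:5]1[CH:7]=[CH:9][CH2:6][S:4]1(=O)=O>>CC(C)(C)/[CH:5]=[CH:7]/[CH:9]=[CH2:6].O=[S:4]=O`

`CC(C)O[C@@H:5]1[CH:7]=[CH:9][CH2:6][S:4]1(=O)=O>>CC(C)O/[CH:5]=[CH:7]/[CH:9]=[CH2:6].O=[S:4]=O`

The two reactions shown share their class: either one, taken from left to right as drawn, is a cheletropic loss of sulfur dioxide from a 3-sulfolene to a diene.

One group separates the two structures: C5 carries a tert-butyl group in the tert-butyl member and an isopropoxy group in the isopropoxy member, attached through a carbon atom in the former and through an oxygen atom in the latter. On the left-hand side of each reaction stands one molecule, a five-membered ring of one sulfur atom and four carbon atoms. Its ring runs S4, C5, C7, C9, C6 and back to S4, with the double bond between C7 and C9 and two oxygen atoms on S4. On the right-hand side stand two molecules: sulfur dioxide, which holds S4, and an open-chain diene with the carbon chain C5, C7, C9, C6. The bond changes are common to both members. C5-S4 and C6-S4 break, and the ring is gone. C5-C7 rises to a double bond, C9-C6 rises to a double bond, and C7-C9 drops to a single bond. The changed group sits on an atom whose bonds change, C5, on both sides: in the ring, C5 is bonded to S4, and in the diene, C5 is a chain end. C6, the opposite chain end, is a methylene end.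

Neither kind of energy has structures of its own: structures and harmonic frequencies are those of B3LYP-D3(BJ)/def2-SVP; right-hand side less left-hand side, taken between the separate, relaxed molecules of the two sides: that is either member's reaction energy; two reaction energies within 1.0 kcal/mol of each other are too close to call; otherwise the more negative one is named as the lower; only the kind of energy changes; level and medium stay B3LYP-D3(BJ)/def2-SVP and the gas phase; each free energy is that of ideal gases at 1 atm and 298.15 K; where one molecule becomes two, vibration is traded for the free motion of a further molecule, and the entropy so gained puts the reaction energy in free energy below the electronic one.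

The tert-butyl member's reaction energy in electronic energy amounts to 8.7 kcal/mol, the isopropoxy member's to 2.9 kcal/mol: the isopropoxy member is lower in reaction energy by 5.8 kcal/mol.

Taken in free energy, the reaction energy is -8.6 kcal/mol in the tert-butyl member's case and -13.5 kcal/mol in the isopropoxy member's; the difference comes to 4.9 kcal/mol, and the lower value belongs to the isopropoxy member.

The isopropoxy member's reaction energy less the tert-butyl member's equals the energy of an exchange on paper, in which the isopropoxy member's reaction runs forwards and the tert-butyl member's backwards.

The step from electronic energy to free energy changes the reaction energy of the tert-butyl member by -17.3 kcal/mol and that of the isopropoxy member by -16.4 kcal/mol; that takes the difference from -5.8 kcal/mol to -4.9 kcal/mol: a change of 0.9 kcal/mol.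

For this class the count runs over 365 pairs, which draw on 285 reactions: the median shift of a reaction energy is 16.4 kcal/mol in size, the median change of a difference 0.4 kcal/mol; eight in ten differences change by 0.8 kcal/mol or less; of 269 pairs with a lower member in electronic energy, that member is still the lower in free energy in 248, the other one in none, and the call is too close in 21; this pair is part of that count.

Looking ahead to the next pair of this class, estimate the difference in free energy by the one in electronic energy; eight times out of ten the two lie within 0.8 kcal/mol; the ranking is kept in 248 of 269 ranked pairs; single reaction energies are shifted at least twice as much, 16.4 kcal/mol against 0.4 kcal/mol in the median; agreement between the two settings is counted; the accuracy of the harmonic treatment is a separate matter.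

This pair: a change of 0.9 kcal/mol in the difference, outside the 0.8 kcal/mol that covers eight pairs in ten; in electronic energy as in free energy, the lower reaction energy belongs to the isopropoxy member.

How often such an estimate holds was counted on some computed cases of the class; for further cases it may hold less often.

B3LYP-D3(BJ)/def2-SVP puts the electronic reaction energies too low: on the same geometries ωB97M-V/def2-TZVP gives +16.0 kcal/mol for the tert-butyl member and +10.8 kcal/mol for the isopropoxy member.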